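`CC(=O)N(C)[C@@H:2](C)[C:8](=O)[N:6]=[N+:4]=[N-:1]`

Which bonds have to be made and broken here? Read C2-N6, C2-C8 and N6-N4 off the reaction as drawn: `CC(=O)N(C)[C@@H:2](C)[C:8](=O)[N:6]=[N+:4]=[N-:1]>>CC(=O)N(C)[C@@H:2](C)[N:6]=[C:8]=O.[N:4]#[N:1]`. The step drawn here, read from left to right, is a Curtius rearrangement.

What do you have on the left? One molecule, an acyl azide. Start at C2, a stereocentre: it bears a hydrogen, a methyl group, an amide nitrogen and the carbonyl carbon C8. That amide nitrogen carries a methyl group and an acetyl group of its own. C8 bears a doubly bonded oxygen, and its remaining neighbours are C2 and N6. From N6 runs the azide chain: N6 is doubly bonded to N4, and N4 is doubly bonded to N1. N4 carries the formal positive charge and N1 the formal negative charge.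

Now, what has to change? One bond forms and two break. C2-N6 forms as a new bond. C2-C8 breaks, and N6-N4 breaks too. Two further bonds change their order as drawn: C8-N6 rises to a double bond, and N4-N1 rises to a triple bond. What about the rest of the molecule? The double bond from C8 to its oxygen is drawn on both sides, and C2 keeps its hydrogen, its methyl group and its amide nitrogen. What is new on the right? You get two molecules: an isocyanate, in which C2 now bears N6 in the place of C8 and is still drawn as a stereocentre, and dinitrogen, made of N4 and N1. Neither product carries a formal charge.

Gas phase, electronic energies, barriers from the reactant at its lowest located minimum; the geometries come from B3LYP-D3(BJ)/def2-SVP. This step's barrier is 33.0 kcal/mol at B3LYP/def2-SVP and 33.1 kcal/mol at B3LYP-D3(BJ)/def2-SVP: it moves by +0.1 kcal/mol. Of its class 203 steps are computed alike: for them that move has a median of +0.3 kcal/mol, and eight of ten lie between -0.2 kcal/mol and +0.6 kcal/mol: this step lies inside that span. A small median move, +0.3 kcal/mol: on a next step of this class computed alike allow for 0.5 kcal/mol around the barrier at B3LYP/def2-SVP with the median added: so near the sum came to the barrier at B3LYP-D3(BJ)/def2-SVP in eight of ten or more of these steps. Held against this step: the sum, 33.3 kcal/mol, lies 0.2 kcal/mol from the barrier at B3LYP-D3(BJ)/def2-SVP, 33.1 kcal/mol: inside the allowance.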